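Question: which bonds change in the step `[CH3:7][OH:9].CC(C)(c1ncco1)[CH:4]=[O:2]>>[CH2:7]=[O:9].CC(C)(c1ncco1)[CH2:4][OH:2]`, and what does the calculation give for its barrier?

The carbonyl carbon C4 of the aldehyde `CC(C)([CH:4]=[O:2])c1ncco1` bears one hydrogen and O2, and its third neighbour is a carbon that carries two methyl groups and an oxazole ring, joined at the ring carbon between nitrogen and oxygen. The alcohol `[CH3:7][OH:9]` is methanol: C7 bears three hydrogens, H7 among them, and O9 bears H9. As drawn, from left to right, this step is an uncatalysed transfer of two hydrogens from an alcohol to a carbonyl group.

H7 passes from C7 to C4: H7-C7 breaks and H7-C4 forms. H9 passes from O9 to O2: O9-H9 breaks and H9-O2 forms. C7-O9 rises to a double bond, and C4-O2 drops to a single bond. The products are formaldehyde, `[CH2:7]=[O:9]`, in which C7 is a methylene end, and the alcohol `CC(C)([CH2:4][OH:2])c1ncco1`, in which C4 carries two hydrogens, the former H7 among them, and O2 carries the former H9 as a hydroxyl group.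

The zero of every barrier is the separated molecules; a solvent model enters by single points alone, on the geometries optimised in the gas phase; every barrier here is an electronic energy at B3LYP-D3(BJ)/def2-SVP. In the gas phase this step's barrier is 19.1 kcal/mol; in a conductor-like polarizable continuum model of toluene it is 20.9 kcal/mol; the shift with the change of medium is +1.8 kcal/mol. Taking the 249 counted steps of the class together, the shifts centre on a median of +1.4 kcal/mol, with eight of ten inside +1.0 kcal/mol to +1.7 kcal/mol; this step belongs to those counted and lies above that span. Where a further step of this class comes in, the barrier in the gas phase plus 1.4 kcal/mol serves as the estimate of the one in the conductor-like model of toluene, the margin being 0.4 kcal/mol, the span's greatest distance from the median; the margin speaks of the shift alone and leaves open whether the continuum model is right. Taking this step as the case, 19.1 kcal/mol plus 1.4 kcal/mol is 20.5 kcal/mol; the calculation in the conductor-like model of toluene gives 20.9 kcal/mol; the two lie 0.4 kcal/mol apart, inside the margin; the barrier in the gas phase, left as it is, lies 1.8 kcal/mol from the value computed in the conductor-like model of toluene; the margin goes by the span's longer side, so a step past the end that lies nearer the median may still be inside it. This step's gas-phase barrier is better taken from ωB97M-V/def2-TZVP, which on the same geometries gives 27.9 kcal/mol.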